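Bonds to make and break in `CC(=O)[C:5]1=[CH:4][C@@H:3]2[C:7](=O)[O:10][C@@:2]1(c1ccccc1)[CH:11]=[CH:1]2>>O=[C:7]=[O:10].CC(=O)[c:5]1[c:2](-c2ccccc2)[cH:11][cH:1][cH:3][cH:4]1`: C3-C7 and C2-O10 break, and every other change is a change of order between atoms that are already joined. As drawn, from left to right, this step is a retro-Diels-Alder loss of carbon dioxide from the bicyclic adduct of a 2-pyrone and an alkyne.

The reactant has two bridgehead atoms, C2 and C3, linked by three bridges of two atoms each. One bridge is C5 and C4, joined by a double bond. Another is C11 and C1, also joined by a double bond, with C11 on C2 and C1 on C3. The third is the lactone bridge: C7 carries the carbonyl oxygen and is bonded to C3, while O10 is bonded to C2. The six carbons C2, C5, C4, C3, C1 and C11 make a six-membered ring with two double bonds, and the lactone bridge spans that ring across C2 and C3.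

The substituents at the reacting atoms: C2 bears the phenyl group, C5 bears the acetyl group, and C3, C4, C1 and C11 bear one hydrogen each.

Breaking C3-C7 detaches the lactone bridge from C3, and breaking C2-O10 detaches it from C2. O10-C7 rises to a double bond. C3-C1, C3-C4, C11-C2 and C2-C5, the four single bonds of the six-membered ring, gain double-bond character. C1-C11 and C4-C5, drawn as double bonds in the reactant, become bonds of a benzene ring.

New in the products are that benzene ring, which carries the acetyl group on C5 and the phenyl group on the neighbouring C2 and so makes an acetylbiphenyl, and a free molecule of carbon dioxide built from C7, O10 and the carbonyl oxygen.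

B3LYP-D3(BJ)/def2-SVP for energies, geometries and harmonic frequencies alike, an ideal gas at 298.15 K and 1 atm; in this class one molecule passes through the saddle point, and barriers count from the reactant at its lowest located minimum. From electronic to Gibbs free energy a barrier adds three changes: zero-point energy, thermal enthalpy, and entropy times minus the temperature. 10.9 kcal/mol in electronic energy, 9.0 kcal/mol in free energy: a correction of -1.9 kcal/mol. One molecule keeps its translation and nearly all its rotation: the entropy term alone comes to -0.5 kcal/mol. In the 163 reactions counted for this class the median correction is -1.9 kcal/mol, four in five from -2.2 kcal/mol to -1.5 kcal/mol; here it lies inside that range. What to try on a further reaction of the class: take off 1.9 kcal/mol, allow a margin of 0.4 kcal/mol; at least four cases in five stayed inside that. 10.9 kcal/mol less 1.9 kcal/mol leaves 9.0 kcal/mol; computed: 9.0 kcal/mol; the gap, 0.0 kcal/mol, lies inside the margin.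

How often such an estimate holds was counted on some computed cases of the class; for further cases it may hold less often.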